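Which bonds between the named atoms have to be made and broken in `CC(=O)N[CH2:7][CH2:4][S@@:6](C)=[O:2]>>CC(=O)N[CH:7]=[CH2:4].C[S:6][OH:2]`, and what is the barrier of this step?

The step drawn here, read from left to right, is a sulfoxide syn elimination.

H7-O2 has to form, H7-C7 and C4-S6 have to break, C7-C4 rises to a double bond, and S6-O2 drops to a single bond.

The reactant `CC(=O)N[CH2:7][CH2:4][S@@:6](C)=[O:2]` is a single open-chain molecule with no ring. Its chain runs from an acetyl group through the amide nitrogen to C7, on to C4, and ends at S6. C7 is a methylene carbon: it bears the amide nitrogen, C4, H7 and a second hydrogen. C4 is a methylene carbon as well, bearing C7, S6 and two hydrogens. S6 is the sulfoxide sulfur: it bears C4, a methyl group and O2, drawn with a double bond, and it is a stereocentre as drawn.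

The hydrogen that is taken comes from C7, the carbon that bears the amide nitrogen, and the sulfur leaves from C4, its neighbour. Within the one molecule, H7 and O2 are linked along the bonds through C7, C4 and S6. The amide nitrogen keeps its own hydrogen and its acetyl group, and the methyl group stays on S6.

The step gives two molecules. In `[CH2:4]=[CH:7]NC(C)=O` the new double bond joins C7 and C4: C7 now bears the amide nitrogen and one hydrogen, and C4 is a methylene end. In `C[S:6][OH:2]`, a sulfenic acid, S6 bears the methyl group and O2, O2 now bears the former H7, and the stereocentre at S6 is gone.

B3LYP-D3(BJ)/def2-SVP for energies, geometries and harmonic frequencies alike, an ideal gas at 298.15 K and 1 atm; in this class one molecule passes through the saddle point, and barriers count from the reactant at its lowest located minimum.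

The Gibbs free energy of activation is the electronic barrier plus the changes in zero-point energy and thermal enthalpy, plus the entropy term, which is minus the temperature times the change in entropy.

In electronic energy 27.9 kcal/mol, in free energy 24.9 kcal/mol: this reaction's correction comes to -3.0 kcal/mol.

66 reactions of the class are counted: their median correction is -4.0 kcal/mol, and four of five run from -4.8 kcal/mol to -3.1 kcal/mol; here it lies over that range.

Among these reactions a correction of -4.0 kcal/mol brought the electronic barrier to the one in free energy, within a margin of 0.9 kcal/mol, in at least four cases in five.

Here: 23.9 kcal/mol with the median correction, 24.9 kcal/mol by the calculation: 1.0 kcal/mol apart, outside the margin. A basis as small as def2-SVP describes oxidised sulfur poorly. On the same geometries the more reliable ωB97M-V/def2-TZVP gives this step an electronic barrier of 39.9 kcal/mol.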